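All right, let us put the step on the board and read it slowly: `C[C:2]#[N+:1][CH2-:3].C[C:7]#[C:5]c1c(F)c(F)c(F)c(F)c1F>>C[C:2]1=[N:1][CH2:3][C:7](C)=[C:5]1c1c(F)c(F)c(F)c(F)c1F`. On the left we have two molecules. In the first, N1 carries the formal positive charge and sits between C2, which bears a methyl group, and C3, a methylene end with the formal negative charge. In the second, C5 bears a benzene ring with a fluorine on each of its five free positions, and C7 bears a methyl group. Two bonds form, C2-C5 and C3-C7. N1-C2 and C5-C7 are each drawn triple on the left and double on the right. The product, as drawn, has a five-membered ring.

As drawn, from left to right, this step is a 1,3-dipolar cycloaddition of a nitrile ylide to an alkyne.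

Now, what do we mean when we say "the barrier" of this saddle point? Which number do we write next to it, and how far does that number move when we change the kind of energy, the level or the medium?

One convention before any energy: what follows is electronic energy at ωB97M-V/def2-TZVP on geometries from B3LYP-D3(BJ)/def2-SVP in the gas phase wherever nothing else is named, with each barrier counted from the complex of the two partners. On that footing the calculation finds a 12.6 kcal/mol barrier in electronic energy above the complex of the two partners at ωB97M-V/def2-TZVP//B3LYP-D3(BJ)/def2-SVP in the gas phase.

Let us walk through the kinds of energy. Zero-point energy comes next, and we write down a 12.3 kcal/mol barrier in electronic energy with zero-point energy above the complex of the two partners at ωB97M-V/def2-TZVP//B3LYP-D3(BJ)/def2-SVP in the gas phase. For the enthalpy we have an 11.6 kcal/mol barrier in enthalpy above the complex of the two partners at ωB97M-V/def2-TZVP//B3LYP-D3(BJ)/def2-SVP in the gas phase.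

The free energy of activation is the difference in Gibbs free energy between the saddle point and the starting minimum, the quantity that enters the rate constant of a step.

The harmonic treatment brings us to a 14.2 kcal/mol barrier in free energy (harmonic, 1 atm) above the complex of the two partners at ωB97M-V/def2-TZVP//B3LYP-D3(BJ)/def2-SVP in the gas phase. The low modes get their own treatment next, and we arrive at a 13.2 kcal/mol barrier in free energy (low modes after Grimme, 1 atm) above the complex of the two partners at ωB97M-V/def2-TZVP//B3LYP-D3(BJ)/def2-SVP in the gas phase. Now the standard state: the harmonic treatment gives a 14.2 kcal/mol barrier in free energy (harmonic, 1 M) above the complex of the two partners at ωB97M-V/def2-TZVP//B3LYP-D3(BJ)/def2-SVP in the gas phase. With the low-mode treatment we reach a 13.2 kcal/mol barrier in free energy (low modes after Grimme, 1 M) above the complex of the two partners at ωB97M-V/def2-TZVP//B3LYP-D3(BJ)/def2-SVP in the gas phase.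

Next we hold the structures and change the method. Keeping the structures of the saddle point and of the minima on both sides as B3LYP-D3(BJ)/def2-SVP gave them, the barrier in electronic energy above the complex of the two partners in the gas phase is 12.3 kcal/mol at B3LYP-D3(BJ)/def2-SVP, 11.1 kcal/mol at B3LYP-D3(BJ)/6-31G(d), 12.2 kcal/mol at M06-2X/6-311+G(d,p), 12.1 kcal/mol at M06-2X/6-31G(d) and 12.6 kcal/mol at ωB97M-V/def2-TZVP. Set against the level that supplied the geometries, the shifts come one by one. In electronic energy in the gas phase, the change from B3LYP-D3(BJ)/def2-SVP to B3LYP-D3(BJ)/6-31G(d)//B3LYP-D3(BJ)/def2-SVP lowers the barrier, counted from the complex of the two partners, by 1.2 kcal/mol. In electronic energy in the gas phase, the change from B3LYP-D3(BJ)/def2-SVP to M06-2X/6-31G(d)//B3LYP-D3(BJ)/def2-SVP moves the barrier, counted from the complex of the two partners, by 0.2 kcal/mol, which counts as about the same. In electronic energy in the gas phase, the change from B3LYP-D3(BJ)/def2-SVP to M06-2X/6-311+G(d,p)//B3LYP-D3(BJ)/def2-SVP moves the barrier, counted from the complex of the two partners, by 0.1 kcal/mol, which counts as about the same.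

Now we bring in the continuum media. Going from the gas phase to a conductor-like polarizable continuum model of acetonitrile at B3LYP-D3(BJ)/def2-SVP, in electronic energy, moves the barrier, counted from the complex of the two partners, by 0.3 kcal/mol, which counts as about the same, and going from the gas phase to the SMD (solvation model based on density) continuum model of acetonitrile at B3LYP-D3(BJ)/def2-SVP, in electronic energy, moves the barrier, counted from the complex of the two partners, by 0.8 kcal/mol, which counts as about the same. Going from the gas phase to a conductor-like polarizable continuum model of toluene at B3LYP-D3(BJ)/def2-SVP, in electronic energy, moves the barrier, counted from the complex of the two partners, by 0.2 kcal/mol, which counts as about the same, and going from the gas phase to the SMD (solvation model based on density) continuum model of toluene at B3LYP-D3(BJ)/def2-SVP, in electronic energy, moves the barrier, counted from the complex of the two partners, by 0.6 kcal/mol, which counts as about the same.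

Where does the step lead us? Our step shows a -83.9 kcal/mol reaction energy in electronic energy between the minima at the two ends of the path at B3LYP-D3(BJ)/def2-SVP in the gas phase. It also shows a -91.3 kcal/mol reaction energy in electronic energy between the minima at the two ends of the path at ωB97M-V/def2-TZVP//B3LYP-D3(BJ)/def2-SVP in the gas phase.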